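Which carbon of the triple bond takes the sulfur when `C[C:3]#[CH:9]` meets `COC(=O)c1ccc([S:1][OH:4])cc1`?

Let us take it slowly, beginning with the fork. Both routes start from these same two molecules, and both share one plan: the sulfur bonds to one carbon of the triple bond, while the hydrogen on oxygen moves over to the other carbon. The only choice is which carbon gets which partner. One carbon of the triple bond carries the methyl group and is the more substituted carbon; the other carries a hydrogen and is the less substituted carbon. In the labels these are C3 and C9, in that order. On the other molecule, S1 holds the aryl ring, with a methyl ester group opposite it on the ring, and O4 holds H4.

One route is drawn `C[C:3]#[CH:9].COC(=O)c1ccc([S:1][OH:4])cc1>>COC(=O)c1ccc([S@@:1]([C:3](C)=[CH2:9])=[O:4])cc1`. Here C3-S1 forms, C9-H4 forms and O4-H4 breaks. C9 turns into a methylene end, and C3 holds the methyl group and the sulfur. The rival route is drawn `C[C:3]#[CH:9].COC(=O)c1ccc([S:1][OH:4])cc1>>COC(=O)c1ccc([S@@:1](/[CH:9]=[CH:3]/C)=[O:4])cc1`. Here C9-S1 forms, C3-H4 forms and O4-H4 breaks. C9 now holds the sulfur, C3 holds the methyl group and the former H4, and the new double bond is drawn with methyl and sulfur on opposite sides. In both routes O4 stays on S1, S1-O4 goes from single to double, and C3-C9 goes from triple to double as drawn. Call them the C3-S1 path and the C9-S1 path.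

So three things are open. What do the saddle points look like? How high is each barrier, counted from the shared pair of molecules? And what, in the geometry, tells the two saddle points apart?

Take the C3-S1 path. The calculation finds 1.38 Å for C9-H4 and 2.46 Å for C3-S1 and 1.22 Å for O4-H4 at the transition state of the sulfur at more substituted carbon path. Turn now to the C9-S1 path. Here the optimised structure has 1.41 Å for C3-H4 and 2.37 Å for C9-S1 and 1.20 Å for O4-H4 at the transition state of the sulfur at less substituted carbon path.

With both structures in hand we can turn to energy, and a word on convention belongs here: what follows is electronic energy at ωB97M-V/def2-TZVP on geometries from B3LYP-D3(BJ)/def2-SVP in the gas phase, with each barrier counted from the separated molecules, wherever nothing else is named. Setting the two paths side by side, from the sulfur at less substituted carbon path to the sulfur at more substituted carbon path the barrier in electronic energy above the separated molecules at ωB97M-V/def2-TZVP//B3LYP-D3(BJ)/def2-SVP in the gas phase goes down by 3.8 kcal/mol, from 17.4 kcal/mol to 13.6 kcal/mol. The sulfur at more substituted carbon path is favoured over the sulfur at less substituted carbon path, of the paths computed.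

What about the products of the two routes? The reaction energy in electronic energy between the separate, relaxed molecules of the two sides at ωB97M-V/def2-TZVP//B3LYP-D3(BJ)/def2-SVP in the gas phase on the sulfur at more substituted carbon path, -28.5 kcal/mol, is lower than that on the sulfur at less substituted carbon path, -27.2 kcal/mol.

Now the last open question, the geometry. How far a bond has changed needs a yardstick, and here the bond orders are of Wiberg's kind, in the IAO basis, at B3LYP-D3(BJ)/def2-SVP. Start with what the paths share: the two paths are about the same in the O4-H4 distance, the mean share of their change in bond order that the three forming and breaking bonds have made and the synchronicity, all at the transition state. Where on the path do the saddle points stand? The transition state is central in both paths. Inside the C3-S1 path, how do the bonds stand against one another? At the transition state of the sulfur at more substituted carbon path, C9-H4 and C3-S1 are about equally far along, and O4-H4 and C9-H4 are about equally far along at the transition state of the sulfur at more substituted carbon path. And in the C9-S1 path, how do O4-H4 and C3-H4 stand? At the transition state of the sulfur at less substituted carbon path, O4-H4 and C3-H4 are about equally far along.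

What differs is the pair of new bonds to the carbons of the alkyne. For the new carbon-sulfur bond, the two structures show a C3-S1 distance of 2.46 Å at the transition state of the sulfur at more substituted carbon path and a C9-S1 distance of 2.37 Å at the transition state of the sulfur at less substituted carbon path. For the new carbon-hydrogen bond, they show a C9-H4 distance of 1.38 Å at the transition state of the sulfur at more substituted carbon path and a C3-H4 distance of 1.41 Å at the transition state of the sulfur at less substituted carbon path.

Last, the barriers come back with the energies of the geometry calculation itself, where the barrier in electronic energy above the separated molecules at B3LYP-D3(BJ)/def2-SVP in the gas phase on the sulfur at less substituted carbon path, 12.0 kcal/mol, is higher than that on the sulfur at more substituted carbon path, 7.5 kcal/mol.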